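Let us begin with what the forecaster could see: the drawn structures, the bonds that change, the level and the medium. It saw no number of the calculation. So we put on the board what it had, `c1ccc([C:4]#[N+:3][CH2-:5])cc1.FC(F)(F)C[C:8]#[CH:2]>>FC(F)(F)C[C:8]1=[CH:2][CH2:5][N:3]=[C:4]1c1ccccc1`. As drawn, from left to right, this step is a 1,3-dipolar cycloaddition of a nitrile ylide to an alkyne. Partner A is `[CH2-:5][N+:3]#[C:4]c1ccccc1`, which bears N3, C4 and C5, and partner B is `[CH:2]#[C:8]CC(F)(F)F`, which bears C2 and C8.

Reading the drawing, C4 carries the phenyl group, N3 holds the formal positive charge, and C5 is a methylene end with the formal negative charge. In partner B, C2 is the terminal alkyne carbon, and C8 carries the methylene that leads to the trifluoromethyl group. Two bonds form, C4-C8 and C5-C2. The drawn product holds a five-membered ring.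

Now we follow the forecaster's reasoning. The forecaster pictured partner A as a strongly nucleophilic dipole whose highest occupied orbital would sit mainly at C5, which is probably the wrong end, since in such a nitrile ylide that orbital is usually held to be largest on the nitrile carbon, C4. It reasoned that the trifluoromethyl group would pull density through the methylene and leave partner B weakly electron-poor. The forecaster expected the dipole to donate into the vacant orbital of partner B, with the largest lobe of that orbital on C2. C5-C2 should therefore be the shorter forming bond at the saddle point, and C4-C8 should be the longer.

For the barrier, the forecaster judged that the dipole would need little distortion. It also reasoned that the trifluoromethyl group stood one carbon away from the alkyne and would activate it only mildly. The forecaster expected a barrier above those of alkynes with directly conjugated acceptors. It expected a strongly exothermic step because two sigma bonds would replace one pi bond of each partner. The transition state should therefore lie early, with long forming bonds and reactant-like geometries.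

Now to the calculation, and we take the geometry to begin with. The optimised saddle point has a C4-C8 distance of 2.48 Å at the transition state. The forecast of 2.55 Å for C4-C8 came out 0.07 Å too long, which counts as a hit. The other forming bond comes in with a C5-C2 distance of 2.46 Å. The forecast of 2.25 Å for C5-C2 came out 0.21 Å too short. For scale, we write next to these a C4-C8 distance of 1.49 Å at the product end of the path and a C5-C2 distance of 1.50 Å.

Next we turn to the energies. Barriers are counted from the separated molecules; unless something else is named they are given in enthalpy, in the gas phase, at ωB97M-V/def2-TZVP//B3LYP-D3(BJ)/def2-SVP. Over the whole step the calculation has a reaction energy in enthalpy between the separate, relaxed molecules of the two sides at ωB97M-V/def2-TZVP//B3LYP-D3(BJ)/def2-SVP in the gas phase that comes to -91.6 kcal/mol. What does it cost to bring the partners to the saddle point? Here the electronic distortion energy of partner A at B3LYP-D3(BJ)/def2-SVP in the gas phase, 9.5 kcal/mol, is larger than that of partner B, 6.8 kcal/mol. Against that stands an electronic interaction energy of -12.1 kcal/mol between the two distorted partners at the transition state at B3LYP-D3(BJ)/def2-SVP in the gas phase. The 9.5 kcal/mol of electronic energy to distort partner A, the 6.8 kcal/mol of electronic energy to distort partner B and the electronic interaction energy of -12.1 kcal/mol between them add up to the barrier of 4.2 kcal/mol in electronic energy above the separated molecules at B3LYP-D3(BJ)/def2-SVP in the gas phase. The calculation arrives at a barrier of 7.4 kcal/mol in enthalpy above the separated molecules at ωB97M-V/def2-TZVP//B3LYP-D3(BJ)/def2-SVP in the gas phase. The blind forecast of 9.0 kcal/mol for the barrier in enthalpy above the separated molecules at ωB97M-V/def2-TZVP//B3LYP-D3(BJ)/def2-SVP in the gas phase came out 1.6 kcal/mol too high, which counts as a hit.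

On the frontier orbitals, the gap from the HOMO of partner A to the LUMO of partner B at B3LYP-D3(BJ)/def2-SVP, 5.9 eV, is smaller than the gap from the HOMO of partner B to the LUMO of partner A at B3LYP-D3(BJ)/def2-SVP, 6.4 eV.

That leaves the look of the transition state. Charges are IAO charges and bond orders are Wiberg bond orders in the IAO basis, at B3LYP-D3(BJ)/def2-SVP. The path has a single stage. Between the partners, partner A has given up 0.12 e of charge at the transition state, and partner B has taken up 0.12 e of charge at the transition state. Inside the partners, the saddle point carries a C8-C2 bond order of 2.65 at the transition state and a C5-N3 bond order of 1.48. How far have the new bonds come? C4-C8 has made 18% of its change in bond order, and C5-C2 has made 21% of its change in bond order. C5-C2 and C4-C8 are about equally far along at the transition state, and the structure carries a synchronicity of 0.93 at the transition state. The blind forecast that the transition state would be early holds: this is an early transition state.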